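`CS(=O)(=O)[N:9]=[N+:2]=[N-:1].C/[CH:4]=[CH:3]/OC(F)(F)F`

Note to self, start with the ring: five reacting atoms, N9, N2 and N1 on one molecule, C3 and C4 on the other. The reaction as drawn is `CS(=O)(=O)[N:9]=[N+:2]=[N-:1].C/[CH:4]=[CH:3]/OC(F)(F)F>>CS(=O)(=O)[N:9]1[N:2]=[N:1][C@H:3](OC(F)(F)F)[C@H:4]1C`. The step drawn here, read from left to right, is a 1,3-dipolar cycloaddition of an azide to an alkene.

Take the two molecules one at a time. In `CS(=O)(=O)[N:9]=[N+:2]=[N-:1]` the chain of three nitrogens is attached through N9 to the sulfur of a methylsulfonyl group. N2 sits in the middle of the chain with the formal positive charge, and N1 is the terminal atom with the formal negative charge. N9 and N2 are drawn with a double bond, and so are N2 and N1. In `C/[CH:4]=[CH:3]/OC(F)(F)F` a double bond joins C3 and C4, and each of these carbons carries one hydrogen. C3 bears the oxygen of the trifluoromethoxy group, C4 bears a methyl group, and the two substituents are drawn trans across the double bond.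

The product `C[C@@H:4]1[C@@H:3](OC(F)(F)F)[N:1]=[N:2][N:9]1S(C)(=O)=O` holds a ring of five atoms. Two bonds form, N9-C4 and N1-C3. C4-C3 drops to a single bond, and N9-N2 drops to a single bond. So the nitrogen with the sulfonyl group joins the carbon with the methyl group, and the terminal nitrogen joins the carbon with the oxygen. N2 forms no new bond of its own and stays attached to N9 and N1. Nothing inside the sulfonyl group or the trifluoromethoxy group changes as drawn.

Some conventions for the numbers: energies are given in electronic energy at B3LYP-D3(BJ)/def2-SVP in the gas phase and a barrier is counted from the complex of the two partners, unless something else is named. Also, bond orders are Wiberg bond orders in the IAO basis and charges are IAO charges.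

Now walk the path from the reactant end, with an eye on N9-C4 and N1-C3. 1% of the way along the stretch of the path in which the bonds change, the electronic energy at B3LYP-D3(BJ)/def2-SVP in the gas phase lies 15.9 kcal/mol above the complex of the two partners; N9-C4 measures 2.46 Å (bond order 0.05), N1-C3 measures 2.67 Å (0.05).

Where does the transition state lie on that stretch? The transition state lies at 42% of the stretch of the path in which the bonds change.

How high does it stand? The calculation gives a barrier that comes to 24.4 kcal/mol above the complex of the two partners, in electronic energy at B3LYP-D3(BJ)/def2-SVP in the gas phase. Right beside it belongs a barrier that comes to 29.3 kcal/mol above the complex of the two partners, in electronic energy at ωB97M-V/def2-TZVP//B3LYP-D3(BJ)/def2-SVP in the gas phase.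

How far have the forming bonds come at the transition state? At the transition state the two forming bonds stand, on average, at 34% of their change in bond order; under 40% counts as early and over 60% as late, so it is early; the per cent of the stretch measures something else, the place on the way.

Do N1-C3 and N9-C4 change together, or one after the other? Along the path N1-C3 and N9-C4 change together. Along the path the bonds change in one stage.

At what place on the stretch has each of the two bonds made half of its change? N1-C3 has made half of its change by 53% of the stretch of the path in which the bonds change, and N9-C4 has made half of its change by 57% of that stretch.

The point to read next has the same pair of bonds, N9-C4 and N1-C3. 76% of the way along the stretch of the path in which the bonds change, the electronic energy at B3LYP-D3(BJ)/def2-SVP in the gas phase lies 10.9 kcal/mol above the complex of the two partners; N9-C4 measures 1.82 Å (bond order 0.69), N1-C3 measures 1.77 Å (0.77). From the point at 76% of that stretch the energy has 28.3 kcal/mol yet to fall to the minimum at the product end of the path. The step as a whole has a -17.4 kcal/mol reaction energy between the minima at the two ends of the path, in electronic energy at B3LYP-D3(BJ)/def2-SVP in the gas phase.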